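Start with what the forecaster could see, and what not. It had the structures, the bonds that change, the level and the medium, and it saw no number of the calculation. Take the reaction as it was drawn: `O=c1o[cH:9][c:1](Cl)[cH:4][cH:5]1.c1csc([C:6]#[CH:2])c1>>O=C1O[C@H:9]2[C:1](Cl)=[CH:4][C@@H:5]1[CH:2]=[C:6]2c1cccs1`. As drawn, from left to right, this step is a Diels-Alder reaction of a 2-pyrone with an alkyne. Partner A is `O=c1[cH:5][cH:4][c:1](Cl)[cH:9]o1`, which bears C1, C4, C5 and C9, and partner B is `[CH:2]#[C:6]c1cccs1`, which bears C2 and C6.

Read the labels with me. C9 is the ring carbon bonded to the ring oxygen, and C5 is the ring carbon next to the carbonyl group. Between them run C1, which bears the chlorine, and C4. On the alkyne, C2 is the terminal carbon and C6 bears the thiophene ring. Which bonds form? C5-C2 and C9-C6, and these two new bonds bridge the old ring. C2-C6 is triple in partner B and drawn double in the product, where C4-C1 is drawn double as well.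

What should all this cost? The forecaster reasoned that the pyrone ring would have to give up its delocalization. It expected the alkyne to be only weakly polarized. It concluded that the barrier would stand at the high end of normal cycloaddition barriers.

And the geometry? The forecaster argued that C2 would be the more nucleophilic end of the alkyne. It reasoned that attack there would place developing positive character on C6 next to the thienyl group. The forecaster mistakenly thought that C5 would be electrophilic through conjugation with the carbonyl group, which instead makes C4 and C9 electrophilic. It expected the C5-C2 distance at the transition state to be the shorter one. It thought that the C9-C6 distance would stay longer under the burden of the thienyl group.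

And the look of the transition state? The forecaster reasoned that bond formation would be only partly advanced along both coordinates. It concluded that the transition state would be central.

Now turn to the calculation, beginning with the frontier orbitals. Which pairing of filled and empty orbitals has the narrower gap? The gap from the HOMO of partner A to the LUMO of partner B at B3LYP-D3(BJ)/def2-SVP, 5.5 eV, is larger than the gap from the HOMO of partner B to the LUMO of partner A at B3LYP-D3(BJ)/def2-SVP, 4.0 eV.

How high is the climb? Barriers are counted from the separated molecules; unless something else is named they are given in enthalpy, in the gas phase, at ωB97M-V/def2-TZVP//B3LYP-D3(BJ)/def2-SVP. In the calculation, with the saddle point and the minima on both sides kept as optimised at B3LYP-D3(BJ)/def2-SVP, the barrier in enthalpy above the separated molecules in the gas phase comes to 17.6 kcal/mol at B3LYP-D3(BJ)/def2-SVP, 21.1 kcal/mol at B3LYP-D3(BJ)/def2-TZVP, 23.0 kcal/mol at M06-2X/def2-TZVP, 23.9 kcal/mol at ωB97X-D/6-311+G(d,p) and 22.6 kcal/mol at ωB97M-V/def2-TZVP. The blind forecast of 27.0 kcal/mol for the barrier in enthalpy above the separated molecules at ωB97M-V/def2-TZVP//B3LYP-D3(BJ)/def2-SVP in the gas phase came out 4.4 kcal/mol too high.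

What about the two ends of the step? They lie apart by a reaction energy of -39.2 kcal/mol in enthalpy between the separate, relaxed molecules of the two sides at ωB97M-V/def2-TZVP//B3LYP-D3(BJ)/def2-SVP in the gas phase.

Next comes the saddle-point geometry. The optimised structure has C5-C2 at 2.14 Å at the transition state. The forecast of 2.15 Å for C5-C2 came out 0.01 Å too long, which counts as a hit. Move to the thienyl end of the alkyne, where you find C9-C6 at 2.33 Å. The forecast of 2.45 Å for C9-C6 came out 0.12 Å too long, which counts as a hit.

What does it take to reach this geometry? The electronic distortion energy of partner B at B3LYP-D3(BJ)/def2-SVP in the gas phase, 14.4 kcal/mol, is smaller than that of partner A, 18.7 kcal/mol. Set against these stands an electronic interaction energy of -15.9 kcal/mol between the two distorted partners at the transition state at B3LYP-D3(BJ)/def2-SVP in the gas phase.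

One question remains: how far have the bonds come? By bond order is meant the Wiberg bond order in the IAO basis, by charge the IAO charge, at B3LYP-D3(BJ)/def2-SVP. The forming bonds show C5-C2 with a bond order of 0.38 at the transition state and C9-C6 with a bond order of 0.28. The two forming bonds have made 34% of their change in bond order on average. Along the path the bonds change in one stage. The blind forecast that the transition state would be central does not hold: the transition state is early.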